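In `C[N+:3](=[CH2:4])[N-:8]C(=O)C(F)(F)F`, N3 carries a methyl group and a positive formal charge and is doubly bonded to the methylene end C4, while N8 carries a negative formal charge and a carbonyl group. In the alkyne `N#CC[C:1]#[CH:9]`, C1 bears the cyanomethyl group and C9 is the terminal carbon. The trifluoromethyl member reacts as `C[N+:3](=[CH2:4])[N-:8]C(=O)C(F)(F)F.N#CC[C:1]#[CH:9]>>C[N:3]1[CH2:4][C:1](CC#N)=[CH:9][N:8]1C(=O)C(F)(F)F`, and two bonds form, C4-C1 and N8-C9. The methoxy member starts from `[CH2:4]=[N+:3](C)[N-:8]C(=O)OC` and the same alkyne. The one change is the group on the carbonyl carbon, trifluoromethyl in one member and methoxy in the other. That carbon is bonded to N8, an atom that gains a bond, so the varied group stands one atom removed from a reacting atom.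

The forecaster reasoned that the filled orbital on N8 and C4 would meet the empty orbital of the alkyne. Anything that drains electron density from N8 should therefore raise the barrier. In the methoxy member the oxygen lone pair should compete with N8 for the carbonyl, and N8 should keep its negative charge. The forecaster thought that the trifluoromethyl group would make the carbonyl pull the lone pair of N8 into itself, and that this would lower the filled orbital. The forecaster expected the methoxy member to have the lower barrier, and it guessed a size for the gap.

The setting, unless another is named: electronic energy, ωB97M-V/def2-TZVP//B3LYP-D3(BJ)/def2-SVP, the gas phase, with a barrier measured from the separated molecules. The blind forecast that the methoxy member would have the lower barrier holds: the barrier in electronic energy above the separated molecules at ωB97M-V/def2-TZVP//B3LYP-D3(BJ)/def2-SVP in the gas phase for the trifluoromethyl member, 11.5 kcal/mol, is higher than that for the methoxy member, 4.8 kcal/mol. As for the size, the blind forecast of 2.0 kcal/mol for the gap by which the methoxy member would lie below the other, both barriers taken in electronic energy above the separated molecules at ωB97M-V/def2-TZVP//B3LYP-D3(BJ)/def2-SVP in the gas phase, came out 4.7 kcal/mol too small. In the calculation, the barrier in electronic energy above the separated molecules at ωB97M-V/def2-TZVP//B3LYP-D3(BJ)/def2-SVP in the gas phase of the trifluoromethyl member lies 6.7 kcal/mol above that of the methoxy member.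

The varied group stands nearest N8. The bond to ask about next is the one that N8 makes to the alkyne. On the nitrogen side, N8-C9 at the transition state of the trifluoromethyl member, 2.26 Å, is longer than that bond at the transition state of the methoxy member, 2.19 Å. At the methylene end, C4-C1 at the transition state of the methoxy member, 2.35 Å, is longer than that bond at the transition state of the trifluoromethyl member, 2.23 Å. Progress along each bond needs a scale, and here by bond order is meant the Wiberg bond order in the IAO basis, at B3LYP-D3(BJ)/def2-SVP. The two members are about the same in the share of its change in bond order that C4-C1 has made and the share of its change in bond order that N8-C9 has made, all at the transition state. Within the methoxy member, at the transition state of the methoxy member, C4-C1 and N8-C9 are about equally far along. On the position of the saddle point, the transition state is early in both members. At the end of the step, the reaction energy in electronic energy between the separate, relaxed molecules of the two sides at ωB97M-V/def2-TZVP//B3LYP-D3(BJ)/def2-SVP in the gas phase for the trifluoromethyl member, -60.2 kcal/mol, is higher than that for the methoxy member, -69.9 kcal/mol. The energies from the geometry stage offer a second comparison: the barrier in electronic energy above the separated molecules at B3LYP-D3(BJ)/def2-SVP in the gas phase for the trifluoromethyl member, 5.4 kcal/mol, is higher than that for the methoxy member, -0.4 kcal/mol.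

Which way does the C4-C1 distance at the transition state go with the barrier?

In this pair the lower barrier in electronic energy above the separated molecules at ωB97M-V/def2-TZVP//B3LYP-D3(BJ)/def2-SVP in the gas phase goes with the longer C4-C1 distance at the transition state.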